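Question: which numbers can be quoted as the barrier for the cycloaddition of `[CH2:5]=[CH:1]/[CH:2]=[CH:6]/C` to `CC(=O)/[CH:8]=[CH:3]/Cl`, and from where is each one counted?

Start with the groups on the reacting atoms. In the diene `[CH2:5]=[CH:1]/[CH:2]=[CH:6]/C`, C6 carries a methyl group and C5 is an unsubstituted methylene end. In the other partner `CC(=O)/[CH:8]=[CH:3]/Cl`, C8 carries the acetyl group and C3 carries the chlorine. C5-C3 forms and C6-C8 forms, so a cyclohexene closes; the product `CC(=O)[C@H:8]1[C@@H:6](C)[CH:2]=[CH:1][CH2:5][C@@H:3]1Cl` has methyl, acetyl and chlorine on three neighbouring ring carbons. C1-C2 rises to a double bond, while C5-C1, C2-C6 and C3-C8 each drop to a single bond. The reacting atoms form a ring of six at the transition state, which is endo and has the acetyl carbonyl group s-cis to the reacting C3-C8 double bond.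

The forecaster reasoned that the acetyl group pulls electron density from C8 and C3 and that the methyl group on C6 pushes density into the diene. That pairing should keep the climb low for a cycloaddition of this type. The forecaster thought that the chlorine on C3 and the methyl group on C6 would each give part of that advantage back. For the reaction energy, the forecaster argued that two pi bonds would be traded for two sigma bonds, a gain it expected to be trimmed by the three adjacent substituents and by the lost conjugation of the acetyl group.

A convention comes before any energy: unless something else is named, an energy here is an electronic energy at ωB97M-V/def2-TZVP on geometries from B3LYP-D3(BJ)/def2-SVP in the gas phase, and a barrier is counted from the separated molecules. The saddle point then stands as a 16.7 kcal/mol barrier in electronic energy above the separated molecules at ωB97M-V/def2-TZVP//B3LYP-D3(BJ)/def2-SVP in the gas phase. On the height of this climb, the blind forecast of 18.5 kcal/mol for the barrier in electronic energy above the separated molecules at ωB97M-V/def2-TZVP//B3LYP-D3(BJ)/def2-SVP in the gas phase lies 1.8 kcal/mol over the calculated value and counts as a hit. The blind forecast of -35.0 kcal/mol for the reaction energy in electronic energy between the separate, relaxed molecules of the two sides at ωB97M-V/def2-TZVP//B3LYP-D3(BJ)/def2-SVP in the gas phase lies 9.6 kcal/mol over the calculated value.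

Now the kind of energy. With vibrations included at their ground level, going from electronic energy to electronic energy with zero-point energy at B3LYP-D3(BJ)/def2-SVP in the gas phase raises the barrier, counted from the separated molecules, by 2.0 kcal/mol. The thermal step beyond that yields a 17.7 kcal/mol barrier in enthalpy above the separated molecules at ωB97M-V/def2-TZVP//B3LYP-D3(BJ)/def2-SVP in the gas phase. For this step the calculation finds a 32.1 kcal/mol barrier in free energy (harmonic, 1 atm) above the separated molecules at ωB97M-V/def2-TZVP//B3LYP-D3(BJ)/def2-SVP in the gas phase. The free energy of activation is the difference in free energy between the transition state and the chosen starting point, and it is the quantity that enters a rate expression. Treating the low modes differently leads to a 32.8 kcal/mol barrier in free energy (low modes after Grimme, 1 atm) above the separated molecules at ωB97M-V/def2-TZVP//B3LYP-D3(BJ)/def2-SVP in the gas phase. A change of standard state leaves a 30.2 kcal/mol barrier in free energy (harmonic, 1 M) above the separated molecules at ωB97M-V/def2-TZVP//B3LYP-D3(BJ)/def2-SVP in the gas phase.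

Finally the starting point of the count. The two partners form a complex, and the same saddle point appears from it as an 18.9 kcal/mol barrier in electronic energy above the complex of the two partners at ωB97M-V/def2-TZVP//B3LYP-D3(BJ)/def2-SVP in the gas phase. In free energy this second zero goes with a 22.6 kcal/mol barrier in free energy (harmonic, 1 atm) above the complex of the two partners at ωB97M-V/def2-TZVP//B3LYP-D3(BJ)/def2-SVP in the gas phase. At the level of the geometries, counted from the complex of the two partners the barrier in electronic energy at B3LYP-D3(BJ)/def2-SVP in the gas phase is 4.1 kcal/mol higher than counted from the separated molecules. Keep basis-set superposition in mind: with a double-zeta basis, partners that sit close use each other's basis functions, so the complex and the saddle point both come out a few kcal/mol too low relative to the separated molecules.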